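Student: In how many ways can this fluorinated diene add to its partner, and how high is each barrier?

Tutor: Let us begin with what all the paths share. Each one starts from the diene `F/[CH:4]=[CH:3]/[CH:9]=[CH2:7]` and the dienophile `O=C1OCC[C:8]1=[CH2:5]`. In the diene, C4 carries the fluorine and C7 is the methylene end. In the dienophile, C8 is the ring carbon next to the carbonyl group of a five-membered ring, and C5 is the methylene end outside that ring. On every path two bonds form, one from each end of the diene to one end of the C8-C5 double bond, and a new six-membered ring appears. In that ring C9-C3 rises to a double bond, while C7-C9, C3-C4 and C5-C8 each drop to a single bond.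

Now the fork. In the ortho pairing, drawn as `F/[CH:4]=[CH:3]/[CH:9]=[CH2:7].O=C1OCC[C:8]1=[CH2:5]>>O=C1OCC[C@:8]12[C@@H:4](F)[CH:3]=[CH:9][CH2:7][CH2:5]2`, C7-C5 and C4-C8 form. In the meta pairing, drawn as `F/[CH:4]=[CH:3]/[CH:9]=[CH2:7].O=C1OCC[C:8]1=[CH2:5]>>O=C1OCC[C@:8]12[CH2:7][CH:9]=[CH:3][C@@H:4](F)[CH2:5]2`, C7-C8 and C4-C5 form. Each pairing comes in two shapes, both with a ring of six reacting atoms at the transition state: exo, where the carbonyl group next to C8 points away from the inner carbons C9 and C3, and endo, where it points towards them. That makes four paths, named exo ortho, exo meta, endo meta and endo ortho.

One convention before we go on: bond orders are Wiberg bond orders in the IAO basis, at B3LYP-D3(BJ)/def2-SVP. Three questions are open. How far have the two new bonds come at each transition state? How high is each barrier? And what sets the four transition states apart?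

Start from exo ortho: the calculation finds C7-C5 at 2.09 Å and C4-C8 at 2.51 Å at the transition state of the exo ortho path, and on average the two forming bonds stand at 34% of their change in bond order. Exo meta comes next, with C7-C8 at 2.44 Å and C4-C5 at 2.10 Å at the transition state of the exo meta path, and on average the two forming bonds stand at 34% of their change in bond order. Endo meta has C7-C8 at 2.46 Å and C4-C5 at 2.10 Å at the transition state of the endo meta path, and on average the two forming bonds stand at 34% of their change in bond order. Endo ortho has C7-C5 at 2.09 Å and C4-C8 at 2.51 Å at the transition state of the endo ortho path, and on average the two forming bonds stand at 34% of their change in bond order.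

Now the heights. Here is the convention for them: unless something else is named, barriers are counted from the separated molecules and given in electronic energy, in the gas phase, at ωB97M-V/def2-TZVP//B3LYP-D3(BJ)/def2-SVP. Exo ortho comes to a barrier of 17.1 kcal/mol in electronic energy above the separated molecules at ωB97M-V/def2-TZVP//B3LYP-D3(BJ)/def2-SVP in the gas phase on the exo ortho path. Exo meta has a barrier of 17.2 kcal/mol in electronic energy above the separated molecules at ωB97M-V/def2-TZVP//B3LYP-D3(BJ)/def2-SVP in the gas phase on the exo meta path. Endo meta has a barrier of 18.2 kcal/mol in electronic energy above the separated molecules at ωB97M-V/def2-TZVP//B3LYP-D3(BJ)/def2-SVP in the gas phase on the endo meta path. Endo ortho has a barrier of 18.0 kcal/mol in electronic energy above the separated molecules at ωB97M-V/def2-TZVP//B3LYP-D3(BJ)/def2-SVP in the gas phase on the endo ortho path. Across the four there is a range of 1.1 kcal/mol between the lowest and the highest value of the barrier in electronic energy above the separated molecules at ωB97M-V/def2-TZVP//B3LYP-D3(BJ)/def2-SVP in the gas phase in the series.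

Set the two exo paths side by side: the barrier in electronic energy above the separated molecules at ωB97M-V/def2-TZVP//B3LYP-D3(BJ)/def2-SVP in the gas phase of the exo meta path and that of the exo ortho path lie 0.1 kcal/mol apart, which counts as about the same. The exo ortho path and the exo meta path lie too close to name a winner. For the ortho pair, the barrier in electronic energy above the separated molecules at ωB97M-V/def2-TZVP//B3LYP-D3(BJ)/def2-SVP in the gas phase of the endo ortho path and that of the exo ortho path lie 0.9 kcal/mol apart, which counts as about the same. Between the pairings, the barrier in electronic energy above the separated molecules at ωB97M-V/def2-TZVP//B3LYP-D3(BJ)/def2-SVP in the gas phase on the endo meta path, 18.2 kcal/mol, is higher than that on the exo ortho path, 17.1 kcal/mol. For the meta pair, the barrier in electronic energy above the separated molecules at ωB97M-V/def2-TZVP//B3LYP-D3(BJ)/def2-SVP in the gas phase on the endo meta path, 18.2 kcal/mol, and that on the exo meta path, 17.2 kcal/mol, are about the same.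

What sets the transition states apart? Look again at the two new bonds. At the transition state of the exo ortho path, C4-C8 is less advanced than C7-C5, and at the transition state of the endo ortho path, C4-C8 is less advanced than C7-C5. In the meta pairing, at the transition state of the endo meta path, C7-C8 is less advanced than C4-C5. How evenly do the two bonds advance on each path? In rising order of the synchronicity at the transition state: the endo ortho path, 0.69, and the exo ortho path, 0.70, about the same; the endo meta path, 0.77, and the exo meta path, 0.79, about the same. And where along the path do these saddle points lie? The transition state is early in all four paths.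

Past the saddle points lie the products: `O=C1OCC[C@@]12CCC=C[C@@H]2F` for exo ortho, `O=C1OCC[C@]12CC=C[C@@H](F)C2` for exo meta, `O=C1OCC[C@]12CC=C[C@H](F)C2` for endo meta and `O=C1OCC[C@]12CCC=C[C@@H]2F` for endo ortho. Exo ortho ends with a reaction energy on the exo ortho path of -49.8 kcal/mol in electronic energy between the separate, relaxed molecules of the two sides at ωB97M-V/def2-TZVP//B3LYP-D3(BJ)/def2-SVP in the gas phase. Exo meta ends with a reaction energy on the exo meta path of -47.7 kcal/mol in electronic energy between the separate, relaxed molecules of the two sides at ωB97M-V/def2-TZVP//B3LYP-D3(BJ)/def2-SVP in the gas phase. Endo meta ends with a reaction energy on the endo meta path of -48.6 kcal/mol in electronic energy between the separate, relaxed molecules of the two sides at ωB97M-V/def2-TZVP//B3LYP-D3(BJ)/def2-SVP in the gas phase. Endo ortho ends with a reaction energy on the endo ortho path of -47.5 kcal/mol in electronic energy between the separate, relaxed molecules of the two sides at ωB97M-V/def2-TZVP//B3LYP-D3(BJ)/def2-SVP in the gas phase.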